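Groups first, read straight off `CC(C)/[CH:5]=[S+:9]/[O-:2].COC[C:4](C)=[CH2:1]>>COC[C@:4]1(C)[O:2][S:9][C@@H:5](C(C)C)[CH2:1]1`. In the sulfine `CC(C)/[CH:5]=[S+:9]/[O-:2]`, C5 carries an isopropyl group and one hydrogen, and its double bond goes to S9. The branching carbon of the isopropyl group stands directly on C5 and bears two methyl groups. S9 holds the formal plus charge and is bonded to C5 and O2 alone. O2 holds the formal minus charge and has S9 as its only neighbour. The isopropyl group is the only carbon substituent on C5, S9 and O2. In the alkene `[CH2:1]=[C:4](C)COC`, the double bond runs between C1 and C4. C1 is a bare methylene end, with two hydrogens and no substituent. C4 has no hydrogen: it carries a methyl group and a methoxymethyl group. The methoxymethyl group is attached through its methylene carbon, and its ether oxygen stands two bonds away from C4.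

As drawn, from left to right, this step is a 1,3-dipolar cycloaddition of a sulfine (a thiocarbonyl oxide) to an alkene.

Now the step, atom by atom. Two bonds form: C5-C1 and O2-C4. So the carbon end of the sulfine joins the bare methylene end of the alkene, and the oxygen end of the sulfine joins the alkene carbon that carries both groups. C5-S9 drops to a single bond, and C1-C4 drops to a single bond. The link between S9 and O2 is drawn single on both sides of the arrow. The formal charges on S9 and O2 are gone in the product.

The product `COC[C@:4]1(C)[O:2][S:9][C@@H:5](C(C)C)[CH2:1]1` is a saturated ring of five atoms: going round, C4, O2, S9, C5, C1, and back to C4. S9 is bonded to O2 and C5 only. C4 holds O2, C1, the methyl group and the methoxymethyl group. C5 holds S9, C1, the isopropyl group and its hydrogen. C1 is the ring methylene between C4 and C5. C4 and C5 are both stereocentres, each drawn with a defined configuration. The isopropyl group and the methoxymethyl group come through the step with their own bonds as drawn in the reactants. At the saddle point the reacting atoms form a ring of five atoms, and the shape is endo.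

At B3LYP-D3(BJ)/def2-SVP in the gas phase: electronic energies, counted from the complex of the two partners; a bond's progress is the share made of its change in Wiberg bond order between the path's two ends. The step has a barrier of 16.5 kcal/mol and a reaction energy of -35.7 kcal/mol. The saddle point has C5-C1 at 2.11 Å (bond order 0.44) and O2-C4 at 2.35 Å (bond order 0.24). On the mean the two forming bonds have come 35% of their way at the saddle point; the 299 steps of its class computed alike show a median of 37%, eight of ten between 33% and 39%: this step lies inside that span. Up to a reaction energy of -30.6 kcal/mol, their median, these steps make up the more downhill half, with saddle points at a median of 36%; the other half at 38%: in this class the bonds have come less far at the saddle points of the more downhill steps; this step is of the more downhill half. Three classes, computed alike and ordered by their median reaction energies, each with that median and, behind it, the median of how far the bonds have come at its saddle points: an intramolecular Diels-Alder reaction, 166 steps: -36.3 kcal/mol, 35%; this step's class, 299 steps: -30.6 kcal/mol, 37%; a four-electron ring opening of a 1-azetine, 284 steps: -6.2 kcal/mol, 46%. Within 4 points of the median of this step's class: there lie eight of ten or more of its steps, and so much a next step of the class has to allow for; less far the more downhill that next step is. The def2-SVP basis is too small for the bonds of oxidised sulfur. On the same geometries the more reliable ωB97M-V/def2-TZVP gives this step a barrier of 23.4 kcal/mol and a reaction energy of -31.5 kcal/mol. At ωB97M-V/def2-TZVP the median reaction energy for this step's class would be about -27 kcal/mol in place of -30.6 kcal/mol.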